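`CC(C)(C)[N:9]=[N+:8]=[N-:5].C[C:6]#[C:7]Br>>CC(C)(C)[n:9]1[n:8][n:5][c:6](C)[c:7]1Br`

`Cc1ccc([N:9]=[N+:8]=[N-:5])cc1.C[C:6]#[C:7]Br>>Cc1ccc(-[n:9]2[n:8][n:5][c:6](C)[c:7]2Br)cc1`

Each of the two reactions drawn here, read from left to right, is a 1,3-dipolar cycloaddition of an azide to an alkyne.

The single change between the two structures is the group on N9: the tert-butyl member carries a tert-butyl group there, and the 4-methylphenyl member carries a 4-methylphenyl group. N9 gains a bond in the reaction, so the changed group sits directly on a reacting atom. In the tert-butyl member, N9 is bonded to a carbon that carries three methyl groups; in the 4-methylphenyl member, N9 is bonded to a carbon of a benzene ring, with the methyl group on the ring carbon opposite. Each azide is a chain of three nitrogen atoms, N9, N8 and N5, with a formal positive charge on N8 and a formal negative charge on N5. The partner is the same in both members: a propyne with bromine on C7 and a methyl group on C6, joined by the triple bond C7-C6. Two bonds form: N9-C7 and N5-C6. No bond is drawn as breaking: N9-N8 and N8-N5 remain as ring bonds, and C7-C6 remains as a ring bond, its triple bond gone. Each product is a triazole, a five-membered ring of N9, N8, N5, C6 and C7. In it, C7 bears the bromine and is bonded to N9, C6 bears the methyl group and is bonded to N5, and N9 keeps the group that distinguishes the members.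

Both members' barriers are counted from the separated molecules; the level B3LYP-D3(BJ)/def2-SVP and the gas phase hold for every barrier here; no structure is optimised anew for the other kind of energy: geometries and harmonic frequencies are those of B3LYP-D3(BJ)/def2-SVP; a gap is called only where it is larger than 1.0 kcal/mol; for the free energies every molecule counts as an ideal gas at 1 atm and 298.15 K; from two separated molecules a barrier in free energy also counts the free motion that is lost when the two move as one at the saddle point, which the electronic energy leaves out. The barriers in electronic energy are 16.3 kcal/mol for the tert-butyl member and 15.5 kcal/mol for the 4-methylphenyl member; the gap, 0.8 kcal/mol, is too close to call. In free energy, the tert-butyl member has a barrier of 28.5 kcal/mol and the 4-methylphenyl member one of 27.1 kcal/mol; the gap is 1.4 kcal/mol, and the lower barrier is the 4-methylphenyl member's. The change from electronic energy to free energy moves the tert-butyl member's barrier by +12.2 kcal/mol and the 4-methylphenyl member's by +11.6 kcal/mol; taken as the 4-methylphenyl member's barrier less the tert-butyl member's, the gap is -0.8 kcal/mol in electronic energy and -1.4 kcal/mol in free energy, a move of 0.6 kcal/mol. With 420 pairs of 327 reactions of this class counted, a barrier's move has a median size of 12.5 kcal/mol, a gap's move one of 0.5 kcal/mol, and eight of ten gaps move by no more than 1.0 kcal/mol; where the gap is called in electronic energy, in 226 pairs, the order holds in free energy in 165, turns in 3 and is too close to call in 58; this pair is one of those counted. As for a further pair of this class, carry the gap over from electronic energy to free energy unchanged and allow 1.0 kcal/mol, which covers eight cases of ten; the barriers themselves move at least twice as far: 12.5 kcal/mol in the median against 0.5 kcal/mol; how true the harmonic treatment is lies outside these numbers. This pair's own move of the gap, 0.6 kcal/mol, lies within the 1.0 kcal/mol of eight in ten; too close to call in electronic energy, the pair's order is called in free energy: the 4-methylphenyl member has the lower barrier.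

How often such an estimate holds was counted on some computed cases of the class; for further cases it may hold less often.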